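The bonds to be made and broken can be read from the labelled reaction: `C/[N:6]=[CH:2]\C.C/[N:8]=[CH:5]\N>>C[N:8]1[C@@H:5](N)[N:6](C)[C@@H:2]1C`. Its class: steps of two public data sets, computed anew, in which bonds between the same elements form, break and change their order in the same pattern. Two new bonds have to be made, C5-N6 and N8-C2, and each of them joins a carbon of one molecule to the nitrogen of the other. The other two changes are to existing double bonds: C5-N8 drops to a single bond, and C2-N6 drops to a single bond. The left-hand molecule, `C/[N:6]=[CH:2]\C`, is an imine. Its carbon, C2, carries a methyl group and one hydrogen and is double-bonded to N6, and N6 carries a methyl group. The right-hand molecule, `C/[N:8]=[CH:5]\N`, is an amidine. Its carbon, C5, carries one hydrogen and an amino group and is double-bonded to N8, and N8 carries a methyl group. The amino group takes no part in the bond changes, and no hydrogen changes place. No atom leaves either molecule, so the step is a plain addition of one double bond across the other, and a single product contains every atom of both. At the saddle point the reacting atoms C2, N6, C5 and N8 form a ring of four atoms. What is new in the product, `C[N:8]1[C@@H:5](N)[N:6](C)[C@@H:2]1C`, is a saturated four-membered ring in which carbon and nitrogen alternate. In that ring C5 bears the amino group and a hydrogen, C2 bears a methyl group and a hydrogen, and N6 and N8 each bear a methyl group. Gas phase, electronic energies, barriers from the separated molecules; the geometries come from B3LYP-D3(BJ)/def2-SVP. From B3LYP/def2-SVP to B3LYP-D3(BJ)/def2-SVP this step's barrier goes from 42.2 kcal/mol to 36.0 kcal/mol: by -6.2 kcal/mol. Its class, 31 steps computed alike, has a median of -6.5 kcal/mol for that change, with eight of ten from -6.9 kcal/mol to -5.5 kcal/mol: this step lies inside that span. Add the class's median to a barrier at B3LYP/def2-SVP: in eight of ten or more of these steps the sum lay within 1.0 kcal/mol of the barrier at B3LYP-D3(BJ)/def2-SVP; on a next step of the class allow for as much. On this step itself 42.2 kcal/mol with the median added gives 35.7 kcal/mol, 0.3 kcal/mol from the 36.0 kcal/mol at B3LYP-D3(BJ)/def2-SVP: within that allowance; with nothing added the two barriers lie 6.2 kcal/mol apart; this step is itself among the 31 steps counted.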